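The question: which bonds change in `CC(=O)c1ccc(-c2ccc[c:7]([N:4]=[N+:1]=[N-:8])[n:3]2)cc1>>CC(=O)c1ccc(-c2ccc[c:7]3[n:4][n:1][n:8][n:3]23)cc1`, and how high is the barrier of that step?

The azide group sits on C7 of a six-membered ring of five carbons and one nitrogen, and C7 is bonded directly to the ring nitrogen N3. On the other side of N3 stands the ring carbon that carries the phenyl ring, and this phenyl ring bears an acetyl group para to the link between the two rings. The remaining three carbons of the six-membered ring each carry one hydrogen and bear no label. The azide is a chain of three nitrogens: N4 is bonded to C7, N1 is the central atom with the formal positive charge, and N8 is the end atom with the formal negative charge. Walking from N3 through C7, N4 and N1 leads to N8, and N8 lies within reach of N3 along this chain. A bond from N8 to N3 closes that walk into a ring.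

The product as drawn has a five-membered ring of one carbon and four nitrogens, fused to the six-membered ring. Its ring atoms run C7, N4, N1, N8, N3 and return to C7. N3 is bonded to two atoms in the reactant and to three in the product, and C7 and N3 are the two atoms shared by the fused rings. The new bond is N3-N8, no bond breaks and no atom leaves, so reactant and product are isomers. The product as drawn carries no formal charges. The phenyl ring and the acetyl group take no part in the bond changes. What remains is the height of the barrier to this ring closure.

Energies are electronic, at B3LYP-D3(BJ)/def2-SVP; the barrier is counted from the minimum at the reactant end of the path; each number in a solvent rests on single points at the gas-phase geometries and is set against the gas phase; 0.5 kcal/mol or less counts as about the same.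

The calculation gives the step a barrier of 20.9 kcal/mol in the gas phase.

In the conductor-like model acetonitrile lowers the barrier by 1.3 kcal/mol and toluene lowers it by 0.6 kcal/mol.

In SMD acetonitrile lowers the barrier by 2.1 kcal/mol and toluene lowers it by 1.2 kcal/mol.

For acetonitrile SMD leaves the barrier 0.8 kcal/mol below the conductor-like model's, the larger of the two gaps between the models.

Charges are IAO charges.

The labelled atoms are the ring atoms C7 and N3 and the azide nitrogens N4, N1 and N8; at them N3-N8 forms, C7-N4 gains double-bond character and the bond order of N1-N8 is reduced.

At the transition state the labelled atoms bear 0.36 e less charge, signs aside, than at the reactant end of the path.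

Take 100 steps computed alike whose labelled atoms bear over 0.10 e less charge, signs aside, at the transition state: acetonitrile in the conductor-like model lowers the barrier in 31 of them, leaves it about the same in 36 and raises it in 33; this step is among the 31 with the lower barrier; in SMD acetonitrile lowers this step's barrier.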